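Question: which bonds have to be made and broken in `CC(C)(C)[C@@H:3]1[CH2:11][c:10]2[cH:7][cH:1][cH:9][cH:2][c:6]21>>CC(C)(C)/[CH:3]=[c:6]1/[c:10](=[CH2:11])[cH:7][cH:1][cH:9][cH:2]1`, and what barrier does the calculation give for this step? As drawn, from left to right, this step is an electrocyclic ring opening of a cyclobutene.

The one sigma bond to break is C3-C11. The step joins no pair of atoms that were unbonded. What has to be made is double-bond order at the two ends of the broken bond: C3-C6 rises to a double bond and C10-C11 rises to a double bond.

The reactant is a benzocyclobutene. Its four-membered ring runs through C3, C11, C10 and C6, and it shares the C10-C6 edge with a six-membered carbon ring of C10, C7, C1, C9, C2 and C6. C3 bears a tert-butyl group and one hydrogen and is a stereocentre as drawn. C11 is a methylene carbon with two hydrogens.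

The six-membered ring has to change its bonds as well. C10-C6 drops to a single bond, C2-C6 drops to a single bond, C1-C9 drops to a single bond and C10-C7 drops to a single bond. C7-C1 gains double-bond character and C9-C2 gains double-bond character.

The product, an ortho-quinodimethane, has lost the four-membered ring and keeps the six-membered ring, now with an exocyclic double bond at each of C6 and C10. C3 now bears the tert-butyl group, one hydrogen and a double bond, and its stereocentre is gone. C11 is a terminal methylene. As drawn, the tert-butyl group stands trans to C10 across C3-C6.

Both barriers are electronic energies in the gas phase, counted from the reactant at its lowest located minimum, on geometries from B3LYP-D3(BJ)/def2-SVP. -2.8 kcal/mol: by so much this step's barrier moves from B3LYP-D3(BJ)/def2-SVP, 40.3 kcal/mol, to B3LYP-D3(BJ)/def2-TZVP, 37.5 kcal/mol. In its class, 208 steps computed alike, the same change comes to -2.1 kcal/mol in the median and to between -2.4 kcal/mol and -1.6 kcal/mol in eight of ten: this step lies under the lower end of that span. For a next step of this class computed alike: add the class's median to the barrier at B3LYP-D3(BJ)/def2-SVP and allow for 0.5 kcal/mol: so near the sum came to the barrier at B3LYP-D3(BJ)/def2-TZVP in eight of ten or more of these steps. On this step itself 40.3 kcal/mol with the median added gives 38.2 kcal/mol, 0.7 kcal/mol from the 37.5 kcal/mol at B3LYP-D3(BJ)/def2-TZVP: outside that allowance.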